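A: Here is the step as drawn: `C[C:5]1=[C:2](F)[CH2:1][O:3][S@:9](=O)[CH2:8]1>>C[C:5]([C:2](F)=[CH2:1])=[CH2:8].O=[S:9]=[O:3]`. A methyl group sits on C5 and a fluorine on C2, and those two carbons share the ring double bond. C1 is a methylene joined to O3, C8 is a methylene joined to S9, and S9 carries one further oxygen by a double bond.

B: Which bonds have to change?

A: C1-O3 breaks and C8-S9 breaks. C5-C2 drops to a single bond, while C8-C5 and C2-C1 rise to double bonds, and O3-S9 rises to a double bond too.

B: What does that make it?

A: The step drawn here, read from left to right, is a retro-hetero-Diels-Alder loss of sulfur dioxide from a sultine to a diene.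

B: What would one expect from these structures alone?

A: The forecaster reasoned that C1-O3 and C8-S9 were both fairly labile, so that lability should set the height of the barrier. It thought the fluorine on C2 would slightly weaken C1-O3. The forecaster expected two new pi bonds and a stable small molecule to only roughly repay the two single bonds lost. The step should then end uphill in electronic energy.

B: How high is the climb, then?

A: To fix the terms, what follows is electronic energy at ωB97M-V/def2-TZVP on geometries from B3LYP-D3(BJ)/def2-SVP in the gas phase, with each barrier counted from the reactant at its lowest located minimum, wherever nothing else is named. On that footing the calculation finds a barrier that comes to 27.6 kcal/mol above the reactant at its lowest located minimum, in electronic energy at ωB97M-V/def2-TZVP//B3LYP-D3(BJ)/def2-SVP in the gas phase. The blind forecast of 28.0 kcal/mol for the barrier in electronic energy above the reactant at its lowest located minimum at ωB97M-V/def2-TZVP//B3LYP-D3(BJ)/def2-SVP in the gas phase proved 0.4 kcal/mol too high, which counts as a hit.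

B: Now the other kinds of energy, one at a time. What comes in next?

A: Zero-point energy is the vibrational energy that a molecule keeps even in its lowest state. Including it brings a barrier that comes to 25.4 kcal/mol above the reactant at its lowest located minimum, in electronic energy with zero-point energy at ωB97M-V/def2-TZVP//B3LYP-D3(BJ)/def2-SVP in the gas phase. Enthalpy brings a barrier that comes to 25.6 kcal/mol above the reactant at its lowest located minimum, in enthalpy at ωB97M-V/def2-TZVP//B3LYP-D3(BJ)/def2-SVP in the gas phase.

B: And free energy?

A: The calculation has a barrier that comes to 25.0 kcal/mol above the reactant at its lowest located minimum, in free energy (harmonic, 1 atm) at ωB97M-V/def2-TZVP//B3LYP-D3(BJ)/def2-SVP in the gas phase. Treating the low modes after Grimme gives a barrier that comes to 25.0 kcal/mol above the reactant at its lowest located minimum, in free energy (low modes after Grimme, 1 atm) at ωB97M-V/def2-TZVP//B3LYP-D3(BJ)/def2-SVP in the gas phase.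

B: What about the standard state?

A: The other standard state gives a barrier that comes to 25.0 kcal/mol above the reactant at its lowest located minimum, in free energy (harmonic, 1 M) at ωB97M-V/def2-TZVP//B3LYP-D3(BJ)/def2-SVP in the gas phase and a barrier that comes to 25.0 kcal/mol above the reactant at its lowest located minimum, in free energy (low modes after Grimme, 1 M) at ωB97M-V/def2-TZVP//B3LYP-D3(BJ)/def2-SVP in the gas phase.

B: Suppose we keep the structures and swap the method.

A: Keeping the structures of the saddle point and of the minima on both sides as B3LYP-D3(BJ)/def2-SVP gave them, the barrier in electronic energy above the reactant at its lowest located minimum in the gas phase is 22.2 kcal/mol at B3LYP-D3(BJ)/def2-SVP, 17.8 kcal/mol at B3LYP-D3(BJ)/def2-TZVP, 28.2 kcal/mol at M06-2X/def2-TZVP, 28.0 kcal/mol at PBE0-D3(BJ)/def2-SVP and 27.6 kcal/mol at ωB97M-V/def2-TZVP.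

B: Which way does each one move from the starting level?

A: Set against B3LYP-D3(BJ)/def2-SVP, B3LYP-D3(BJ)/def2-TZVP//B3LYP-D3(BJ)/def2-SVP lowers the barrier, counted from the reactant at its lowest located minimum, by 4.4 kcal/mol; both barriers are in electronic energy in the gas phase. Set against B3LYP-D3(BJ)/def2-SVP, M06-2X/def2-TZVP//B3LYP-D3(BJ)/def2-SVP raises the barrier, counted from the reactant at its lowest located minimum, by 6.0 kcal/mol; both barriers are in electronic energy in the gas phase. Set against B3LYP-D3(BJ)/def2-SVP, PBE0-D3(BJ)/def2-SVP//B3LYP-D3(BJ)/def2-SVP raises the barrier, counted from the reactant at its lowest located minimum, by 5.8 kcal/mol; both barriers are in electronic energy in the gas phase.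

B: Where does the step lead?

A: The path ends with a 5.0 kcal/mol reaction energy between the minima at the two ends of the path, in electronic energy at ωB97M-V/def2-TZVP//B3LYP-D3(BJ)/def2-SVP in the gas phase. The geometry's method gives a 7.8 kcal/mol reaction energy between the minima at the two ends of the path, in electronic energy at B3LYP-D3(BJ)/def2-SVP in the gas phase. The separated products show a 7.3 kcal/mol reaction energy between the separate, relaxed molecules of the two sides, in electronic energy at ωB97M-V/def2-TZVP//B3LYP-D3(BJ)/def2-SVP in the gas phase. The blind forecast of 4.0 kcal/mol for the reaction energy in electronic energy between the separate, relaxed molecules of the two sides at ωB97M-V/def2-TZVP//B3LYP-D3(BJ)/def2-SVP in the gas phase proved 3.3 kcal/mol too low. The transition state computed for this step is the exo one; the endo one lies lower in energy.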